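Which bonds change in this step, and what barrier does the calculation give for it? On the left of `CO[C:5](=[S:2])[O:9][c:3]1ccc(C(C)C)cc1>>CO[C:5]([S:2][c:3]1ccc(C(C)C)cc1)=[O:9]`, the reacting ring carbon C3 belongs to a benzene ring with an isopropyl group para to it, and C3 bears O9. Both ring carbons next to C3 bear hydrogen. O9 links C3 to C5, and C5 carries a methoxy group and a double bond to S2. The step drawn here, read from left to right, is a 1,3 shift of an aryl group from oxygen to sulfur in O-aryl thiono compounds. In the reactant, C3, O9, C5 and S2 make a chain of four atoms, with C3 at one end and S2 at the other. C3-S2 is the new bond, and it forms between those two ends. C3-O9 breaks. O9-C5 rises to a double bond, and C5-S2 drops to a single bond. In the product `CO[C:5](=[O:9])[S:2][c:3]1ccc(C(C)C)cc1`, C3 bears S2 in place of O9, S2 links the aryl ring to C5, and O9 is a carbonyl oxygen on C5. Barriers from the reactant at its lowest located minimum, in electronic energy, in the gas phase, on geometries optimised at B3LYP-D3(BJ)/def2-SVP. Between M06-2X/def2-TZVP and ωB97M-V/def2-TZVP this step's barrier moves by -2.5 kcal/mol: from 48.7 kcal/mol to 46.2 kcal/mol. The 253 steps of its class computed alike show -2.6 kcal/mol in the median for that change, eight of ten between -2.8 kcal/mol and -2.4 kcal/mol: this step lies inside that span. For a next step computed alike, put the ωB97M-V/def2-TZVP barrier at the M06-2X/def2-TZVP barrier plus the class's median, allowance 0.2 kcal/mol: the sum lay that near in eight of ten or more of the steps counted. By themselves this step's two barriers differ by 2.5 kcal/mol; after the median is added the sum, 46.1 kcal/mol, stands 0.1 kcal/mol away, within the allowance. This step is itself among the 253 steps counted.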